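`N[C@@H:3]([CH2:5]O)[CH2:4][O:6]O`

On C3 sit an amino group and one hydrogen, and its two neighbours are C5, a methylene carbon bearing a hydroxyl group, and C4, a methylene carbon bearing a hydroperoxy group. O6 is the inner oxygen of that group, bonded to C4 and to a second oxygen that carries a hydrogen. The step as drawn is `N[C@@H:3]([CH2:5]O)[CH2:4][O:6]O>>N[C@H:3]([O:6]O)[CH2:4][CH2:5]O`.

A carbon-carbon bond forms, a carbon-oxygen bond forms, a carbon-carbon bond breaks and a carbon-oxygen bond breaks: this step and the other members of its class, steps that start from one molecule, taken from two public data sets and computed anew, share this pattern of bonds. In the steps of one class the same bonds change and the same ones share an atom; the members have at most 10 non-hydrogen atoms.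

Which bonds change, and between which atoms? C3-C5 breaks and C4-C5 forms: the hydroxymethyl group passes from C3 to C4. C4-O6 breaks and C3-O6 forms: the hydroperoxy group passes from C4 to C3.

Which atoms take part in the ring? C3, C5, C4 and O6 are the reacting atoms, and at the saddle point they form a ring of four atoms, linked in that order by the four bonds that change.

What is new in the product? C3 now bears the hydroperoxy group beside its amino group, and C4 bears C5, which makes a hydroxyethyl arm on C3.

The geometries come from B3LYP-D3(BJ)/def2-SVP; the barriers, electronic energies in the gas phase, count from the minimum at the reactant end of the path.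

Between B3LYP/def2-SVP and B3LYP-D3(BJ)/def2-SVP this step's barrier moves by -0.8 kcal/mol: from 80.2 kcal/mol to 79.4 kcal/mol. The class's own record, 95 steps computed alike: a median move of -0.6 kcal/mol, eight of ten from -1.2 kcal/mol to 0.0 kcal/mol: this step lies inside that span. What carries over to a next step computed alike is the barrier at B3LYP/def2-SVP plus the class's median, with an allowance of 0.6 kcal/mol, as an estimate of the barrier at B3LYP-D3(BJ)/def2-SVP: the sum lay that near in eight of ten or more of the steps counted. Taken as it is, this step's barrier at B3LYP/def2-SVP misses the one at B3LYP-D3(BJ)/def2-SVP by 0.8 kcal/mol; the class's median added gives a sum of 79.6 kcal/mol, 0.2 kcal/mol away: within the allowance. This step belongs to the 95 steps counted.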